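Two acetyl groups and a ketene unit are attached to one carbon in the left-hand molecule of the reaction as drawn, `CC(=O)[C:7]([C:4](C)=[O:6])=[C:8]=[O:1].C[CH:5]=[O:3]>>CC(=O)[C:7]1=[C:4](C)[O:6][C@@H:5](C)[O:3][C:8]1=[O:1]`. The step drawn here, read from left to right, is a [4+2] cycloaddition of an alpha-oxoketene with a carbonyl compound to a 1,3-dioxin-4-one.

In diacetylketene, the left-hand molecule, the central carbon is C7. It is doubly bonded to C8, and C8 is doubly bonded to O1: this is the ketene unit. C7 also has a single bond to C4, the carbonyl carbon of one acetyl group, and C4 carries a methyl group and the doubly bonded O6. The other acetyl group on C7 bears no labels, and none of its bonds changes. The right-hand molecule is acetaldehyde, in which C5 bears a hydrogen and a methyl group and is doubly bonded to O3.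

The chain O6, C4, C7, C8 of the ketene molecule is the four-atom component, and C5 and O3 are the two-atom component. Two bonds form: O6-C5 joins the acetyl oxygen to the aldehyde carbon, and C8-O3 joins the ketene carbon to the aldehyde oxygen. Along the chain, O6-C4 drops to a single bond, C4-C7 rises to a double bond, and C7-C8 drops to a single bond. C5-O3 also drops to a single bond. O1 is drawn doubly bonded to C8 on both sides of the arrow. The new six-membered ring closes through O6-C5 and C8-O3; in it C5, now a stereocentre as drawn, bears O6 and O3 beside its hydrogen and methyl group, and C8 bears O3 and O1.

Counted from the complex of the two partners: electronic energies, gas phase, geometries from B3LYP-D3(BJ)/def2-SVP throughout. The two molecules first bind to a complex that lies 8.8 kcal/mol below them at B3LYP-D3(BJ)/def2-SVP; from the separated molecules the saddle point stands at 0.8 kcal/mol: the barriers here count from the complex, where the climb starts. The depth of the complex is no sharp number here: in a double-zeta basis close partners borrow each other's basis functions, and that lowers both the complex and the transition state by a few kcal/mol against the separated molecules. From B3LYP-D3(BJ)/def2-SVP to B3LYP-D3(BJ)/def2-TZVP this step's barrier goes from 9.6 kcal/mol to 11.5 kcal/mol: by +1.9 kcal/mol. Among the 248 steps of its class computed alike the median move is +1.7 kcal/mol; between +0.8 kcal/mol and +2.4 kcal/mol lie eight of ten: this step lies inside that span. Add the class's median to a barrier at B3LYP-D3(BJ)/def2-SVP: in eight of ten or more of these steps the sum lay within 0.9 kcal/mol of the barrier at B3LYP-D3(BJ)/def2-TZVP; on a next step of the class allow for as much. This step's own sum, 11.3 kcal/mol, misses its barrier at B3LYP-D3(BJ)/def2-TZVP by 0.2 kcal/mol: within the allowance; without the median added the miss is 1.9 kcal/mol; this step is itself among the 248 steps counted.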